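I read the drawing before anything else. The reactant is `[H]/N=[C:8](/[CH:7]=[C:5](\C)N)[CH:1](C)N`. C8 is the imine carbon. It carries the imine nitrogen, the vinylic C7 and the saturated C1. C1 holds a methyl group, an amino group and one hydrogen. C7 is doubly bonded to C5, and C5 holds a methyl group and an amino group.

Now the product, `C[C:5](N)([CH:7]=[C:8]=N)[CH:1](C)N`. C1 sits on C5 there. C5 has four substituents that are not hydrogen: its methyl group, its amino group, C7 and C1. C8 is doubly bonded both to C7 and to nitrogen.

I set the two drawings side by side. C1-C5 forms. C1-C8 breaks. C8-C7 rises to a double bond. C5-C7 drops to a single bond. None of the changing bonds involves hydrogen. The reacting atoms C1, C8, C7 and C5 make a ring of four atoms at the saddle point.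

What would one expect from the structures alone? The forecaster reasoned that a saturated carbon shifting over a three-carbon unit is intrinsically difficult. It reasoned that the amino group on C1 could take up positive charge as C1-C8 stretches. The rest of the molecule was thought to be able to hold the matching negative charge. The forecaster pictured a strongly polarised transition state, and it expected this polarity to bring the barrier well below that of an unassisted shift. It argued that charge separation without a medium would still cost something. It also expected C1-C8 to be largely broken and C1-C5 to be the shorter of the two contacts. In bond-order terms the breaking bond should be the further advanced.

I go to the geometry. At the four-membered ring the calculation gives 2.53 Å for C1-C5 and 2.38 Å for C1-C8 at the transition state. The forecast that C1-C5 would be the shorter of the two contacts does not hold. On the forming contact: the forecast of 2.25 Å for C1-C5 came out 0.28 Å too short. On the breaking contact: the forecast of 2.35 Å for C1-C8 came out 0.03 Å too short, which counts as a hit.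

Distances alone do not tell me how much bonding there is. I need a definition: by bond order is meant the Wiberg bond order in the IAO basis, by charge the IAO charge, at B3LYP-D3(BJ)/def2-SVP on the data set's geometries. With that, the calculation gives C1-C5 with a bond order of 0.26 at the transition state and C1-C8 with a bond order of 0.30. On how far each has come: C1-C5 has made 27% of its change in bond order, and C1-C8 has made 69% of its change in bond order. On the two changing bonds: the blind forecast that C1-C8 would be further along than C1-C5 at the transition state holds: at the transition state, C1-C8 is further along than C1-C5. The backbone shows C8-C7 with a bond order of 1.51 at the transition state and C5-C7 with a bond order of 1.16.

Where does the saddle point stand between the two sides? On average, the two forming and breaking bonds have made 48% of their change in bond order on average, and this is a central transition state. The calculation also gives a synchronicity of 0.57 at the transition state.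

What about the charges? The migrating carbon appears as C1 with a charge of -0.15 e at the transition state. Its two partners appear as C8 with a charge of 0.20 e and C5 with a charge of 0.22 e.

Only now the energies. The convention is this: unless something else is named, an energy here is an electronic energy at B3LYP-D3/TZVP in the gas phase, and a barrier is counted from the reactant as the data set optimised it on its own. The saddle point and the energies, at B3LYP-D3/TZVP, come from the RGD1 data set, which assigned the saddle point to this reaction with a trained classifier and reports no path followed from it at a DFT level; ours, on the data set's geometries, are the bond orders and charges, at B3LYP-D3(BJ)/def2-SVP.

How high is the climb? The calculation gives a barrier in electronic energy at B3LYP-D3/TZVP in the gas phase (above the reactant as the data set optimised it on its own) that comes to 80.3 kcal/mol. On the barrier: the blind forecast of 38.0 kcal/mol for the barrier in electronic energy at B3LYP-D3/TZVP in the gas phase (above the reactant as the data set optimised it on its own) came out 42.3 kcal/mol too low.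

How do the two sides compare? The calculation gives a 17.1 kcal/mol reaction energy in electronic energy at B3LYP-D3/TZVP in the gas phase (between the molecules of the two sides, each as the data set optimised it on its own). For the way back it gives a reverse barrier in electronic energy at B3LYP-D3/TZVP in the gas phase (above the product as the data set optimised it on its own) that comes to 63.2 kcal/mol.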